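Question: how high is the barrier of the step below, and how does that number depend on the way it is counted?

The step as drawn is `C[C-:9]([N+:6](C1OCCO1)=[CH2:7])[CH:5]=[C:2](C)[CH3:10]>>C/[C:9]([N:6](C1OCCO1)[CH3:7])=[CH:5]/[C:2](C)=[CH2:10]`. On the left, N6 carries the positive charge and a double bond to the methylene carbon C7; it also bears C9 and a ring carbon that stands between two oxygen atoms. C9 carries the negative charge, a methyl group and C5. C5 is doubly bonded to C2, and C2 bears two methyl groups, one of which is C10 with H10 on it. The step drawn here, read from left to right, is a [1,6] shift of hydrogen from a methyl group, cis to the dipole on the far carbon of the vinyl group, to the methylene end of a vinyl azomethine ylide, giving an N-methyl-1-aminodiene. H10-C10 breaks and H10-C7 forms. C10-C2 rises to a double bond, and so does C5-C9. C2-C5 drops to a single bond, and so does N6-C7. The product carries no formal charges.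

How high is the saddle point between these two structures? How far does that figure move from one kind of energy to the next, and from one level to another?

Energies are given in electronic energy at ωB97M-V/def2-TZVP//B3LYP-D3(BJ)/def2-SVP in the gas phase and a barrier is counted from the reactant at its lowest located minimum, unless something else is named. The calculation finds for this step a barrier of 5.5 kcal/mol in electronic energy above the reactant at its lowest located minimum at ωB97M-V/def2-TZVP//B3LYP-D3(BJ)/def2-SVP in the gas phase.

Zero-point energy is the vibrational energy that a molecule retains even in its lowest vibrational state, which the bare electronic energy leaves out. What does that term do to the barrier? With it included, the step has a barrier of 3.9 kcal/mol in electronic energy with zero-point energy above the reactant at its lowest located minimum at ωB97M-V/def2-TZVP//B3LYP-D3(BJ)/def2-SVP in the gas phase. Going from electronic energy to electronic energy with zero-point energy at B3LYP-D3(BJ)/def2-SVP in the gas phase lowers the barrier, counted from the reactant at its lowest located minimum, by 1.6 kcal/mol.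

And the enthalpy? Here the step shows a barrier of 3.1 kcal/mol in enthalpy above the reactant at its lowest located minimum at ωB97M-V/def2-TZVP//B3LYP-D3(BJ)/def2-SVP in the gas phase. Going from electronic energy to enthalpy at B3LYP-D3(BJ)/def2-SVP in the gas phase lowers the barrier, counted from the reactant at its lowest located minimum, by 2.4 kcal/mol.

Which value belongs to free energy, and does the standard state move it? The step has a barrier of 4.9 kcal/mol in free energy (harmonic, 1 atm) above the reactant at its lowest located minimum at ωB97M-V/def2-TZVP//B3LYP-D3(BJ)/def2-SVP in the gas phase, and with the other standard state a barrier of 4.9 kcal/mol in free energy (harmonic, 1 M) above the reactant at its lowest located minimum at ωB97M-V/def2-TZVP//B3LYP-D3(BJ)/def2-SVP in the gas phase. Going from electronic energy to free energy (harmonic, 1 atm) at B3LYP-D3(BJ)/def2-SVP in the gas phase moves the barrier, counted from the reactant at its lowest located minimum, by 0.6 kcal/mol: the two values count as about the same.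

What does the treatment of the low modes do? The step then shows a barrier of 4.7 kcal/mol in free energy (low modes after Grimme, 1 atm) above the reactant at its lowest located minimum at ωB97M-V/def2-TZVP//B3LYP-D3(BJ)/def2-SVP in the gas phase, and with the other standard state a barrier of 4.7 kcal/mol in free energy (low modes after Grimme, 1 M) above the reactant at its lowest located minimum at ωB97M-V/def2-TZVP//B3LYP-D3(BJ)/def2-SVP in the gas phase. Going from electronic energy to free energy (low modes after Grimme, 1 atm) at B3LYP-D3(BJ)/def2-SVP in the gas phase moves the barrier, counted from the reactant at its lowest located minimum, by 0.8 kcal/mol: the two values count as about the same.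

What do other levels make of the same geometries? Keeping the structures of the saddle point and of the minima on both sides as B3LYP-D3(BJ)/def2-SVP gave them, the barrier in electronic energy above the reactant at its lowest located minimum in the gas phase is 2.5 kcal/mol at B3LYP-D3(BJ)/def2-SVP, 4.9 kcal/mol at B3LYP-D3(BJ)/def2-TZVP, 3.2 kcal/mol at PBE0-D3(BJ)/def2-TZVP and 5.5 kcal/mol at ωB97M-V/def2-TZVP. Taken one at a time, from B3LYP-D3(BJ)/def2-SVP to B3LYP-D3(BJ)/def2-TZVP//B3LYP-D3(BJ)/def2-SVP the barrier, counted from the reactant at its lowest located minimum, rises by 2.4 kcal/mol; both barriers are in electronic energy in the gas phase. In the same way, from B3LYP-D3(BJ)/def2-SVP to PBE0-D3(BJ)/def2-TZVP//B3LYP-D3(BJ)/def2-SVP the barrier, counted from the reactant at its lowest located minimum, moves by 0.7 kcal/mol: the two values count as about the same; both barriers are in electronic energy in the gas phase.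

Where does the step lead? The step shows a reaction energy that comes to -26.5 kcal/mol in electronic energy between the minima at the two ends of the path at B3LYP-D3(BJ)/def2-SVP in the gas phase. The step shows a reaction energy that comes to -32.5 kcal/mol in electronic energy between the minima at the two ends of the path at ωB97M-V/def2-TZVP//B3LYP-D3(BJ)/def2-SVP in the gas phase.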